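Note to self, start from the groups on the reacting atoms, as drawn: `CCOC(=O)C[C:7](C)([CH3:2])[Se@:8](C)=[O:3]>>CCOC(=O)C[C:7](C)=[CH2:2].C[Se:8][OH:3]`. As drawn, from left to right, this step is a selenoxide syn elimination. The reactant `CCOC(=O)C[C:7](C)([CH3:2])[Se@:8](C)=[O:3]` is an ethyl ester with the selenoxide on its side chain. C7 is a quaternary carbon with four groups on it: Se8, the methyl carbon C2, a second methyl group, and a methylene that links it to the ester carbonyl. Se8 is a stereocentre as drawn, with C7, a methyl group and a doubly bonded O3 around it. H2 is one of the three hydrogens on C2. Now the changes between named atoms: the C2-H2 bond breaks, the H2-O3 bond forms, the Se8-O3 bond drops to a single bond, and the C7-Se8 bond breaks. One molecule gives two. In the ester `[CH2:2]=[C:7](C)CC(=O)OCC`, the C2-C7 bond rises to a double bond, leaving C2 as a terminal methylene. The other molecule, `C[Se:8][OH:3]`, has Se8 bearing its methyl group and O3, and O3 bearing the former H2. Gas phase, electronic energies, barriers from the reactant at its lowest located minimum; the geometries come from B3LYP-D3(BJ)/def2-SVP. This step's barrier is 15.6 kcal/mol at B3LYP-D3(BJ)/def2-SVP and 18.4 kcal/mol at B3LYP-D3(BJ)/def2-TZVP: it moves by +2.8 kcal/mol. In its class 151 steps are computed alike, median move +2.6 kcal/mol; eight of ten of those steps lie between +1.6 kcal/mol and +3.2 kcal/mol: this step lies inside that span. Take what B3LYP-D3(BJ)/def2-SVP gives for the barrier of a next step computed alike, add the class's median, and the result estimates the B3LYP-D3(BJ)/def2-TZVP barrier within an allowance of 1.0 kcal/mol: the sum lay that near in eight of ten or more of the steps counted. By themselves this step's two barriers differ by 2.8 kcal/mol; the median puts the sum at 18.2 kcal/mol, a distance of 0.2 kcal/mol: within the allowance. The 151 steps counted include this step.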